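The molecule `CO[CH2:8][C:4]1([N+:2](=[O:5])[O-:11])CCCCC[CH2:7]1` has a ring of seven carbon atoms. One of these ring carbons, labelled C4, bears two substituents: a nitro group, attached through N2, and a methoxymethyl group. Two sorts of carbon-hydrogen bond stand next to C4. One sort lies on the ring carbons that flank it, the other on the side-chain carbon that links C4 to the methoxy oxygen. The nitro group carries two oxygen atoms, O5 and O11, and the drawing puts the negative charge on O11 and the positive charge on N2.

Two paths start from this one structure, and each ends in a new carbon-carbon double bond and the small molecule `O=NO`. The methylene hydrogen path is drawn as `COC[C@@:4]1([N+:2](=[O:5])[O-:11])CCCCC[CH2:7]1>>COC[C:4]1=[CH:7]CCCCC1.[N:2](=[O:5])[OH:11]`. Here H7-O11 forms, H7-C7 breaks and C4-N2 breaks, and C7-C4 rises to a double bond inside the ring, giving `COCC1=CCCCCC1`. The side-chain hydrogen path is drawn as `CO[CH2:8][C:4]1([N+:2](=[O:5])[O-:11])CCCCCC1>>CO[CH:8]=[C:4]1CCCCCC1.[N:2](=[O:5])[OH:11]`. Here H8-O11 forms, H8-C8 breaks and C4-N2 breaks, and C8-C4 rises to a double bond outside the ring, giving `CO[CH:8]=[C:4]1CCCCCC1`, in which the methoxy oxygen is attached to C8. The fork lies in which hydrogen reaches O11, while C4, N2 and O11 play the same part on both paths.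

Three questions stand open. How far has the transfer of hydrogen come at each transition state? How high does each barrier stand above the common reactant? And how does the loss of C4-N2 stand against that transfer on each path?

Progress along a bond is given here as a share of its change in bond order, and the bond orders are of Wiberg's kind, in the IAO basis, at B3LYP-D3(BJ)/def2-SVP. Take the methylene hydrogen path, with H7 passing from C7 to O11. H7-C7 stands at 53% of its change in bond order at the transition state of the methylene hydrogen path, and H7-O11 stands at 53% of its change in bond order. At the transition state of the methylene hydrogen path, H7-C7 and H7-O11 are about equally far along. The side-chain hydrogen path has H8 passing from C8 to O11. H8-C8 stands at 51% of its change in bond order at the transition state of the side-chain hydrogen path, and H8-O11 stands at 46% of its change in bond order. H8-C8 and H8-O11 are about equally far along at the transition state of the side-chain hydrogen path.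

Now the heights of the two saddle points. The setting, unless another is named: electronic energy, ωB97M-V/def2-TZVP//B3LYP-D3(BJ)/def2-SVP, the gas phase, with a barrier measured from the reactant at its lowest located minimum. On this footing, the barrier in electronic energy above the reactant at its lowest located minimum at ωB97M-V/def2-TZVP//B3LYP-D3(BJ)/def2-SVP in the gas phase on the side-chain hydrogen path, 46.9 kcal/mol, and that on the methylene hydrogen path, 47.8 kcal/mol, are about the same. Can the two be told apart? The barrier in electronic energy above the reactant at its lowest located minimum at ωB97M-V/def2-TZVP//B3LYP-D3(BJ)/def2-SVP in the gas phase of the methylene hydrogen path and that of the side-chain hydrogen path lie 0.9 kcal/mol apart, which counts as about the same. As for the choice between the two, the side-chain hydrogen path and the methylene hydrogen path lie too close to name a winner.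

The bond that both paths break, C4-N2, is the next thing to examine. On the methylene hydrogen path it can be set beside each of the two bonds to H7. C4-N2 is further along than H7-O11 at the transition state of the methylene hydrogen path, and at the transition state of the methylene hydrogen path, H7-C7 is less advanced than C4-N2. Turning to the bonds to H8, at the transition state of the side-chain hydrogen path, H8-O11 is less advanced than C4-N2, and at the transition state of the side-chain hydrogen path, C4-N2 is further along than H8-C8. Do the two saddle points differ in overall progress? The two paths are about the same in the mean share of their change in bond order that the three forming and breaking bonds have made, the share of its change in bond order that C4-N2 has made and the synchronicity, all at the transition state.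

The products differ in where the double bond stands, inside the ring or outside it. How do the two product sides compare in energy? The reaction energy in electronic energy between the separate, relaxed molecules of the two sides at ωB97M-V/def2-TZVP//B3LYP-D3(BJ)/def2-SVP in the gas phase on the methylene hydrogen path, 20.1 kcal/mol, is higher than that on the side-chain hydrogen path, 19.0 kcal/mol. Beside these stands a second pair of barriers, and there the barrier in electronic energy above the reactant at its lowest located minimum at B3LYP-D3(BJ)/def2-SVP in the gas phase on the side-chain hydrogen path, 42.7 kcal/mol, is lower than that on the methylene hydrogen path, 44.4 kcal/mol.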